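What could the forecaster see? It had the structures, the bonds that change, the level and the medium. It had no number from the calculation. I start from the same place and read the drawing.

`C[C@H:4]1[O:5][C:2](=O)[CH2:8][CH:1]=[C:9]1c1cccc([N+](=O)[O-])c1>>C/[CH:4]=[C:9](\c1cccc([N+](=O)[O-])c1)[CH:1]=[CH2:8].O=[C:2]=[O:5]`

As drawn, from left to right, this step is a retro-hetero-Diels-Alder loss of carbon dioxide from a 3,6-dihydro-2-pyranone to a diene.

The reactant is a ring of six atoms. I walk around it: C4, O5, C2, C8, C1, C9, and back to C4. C4 carries a methyl group. C9 carries the nitroaryl group. C2 carries the carbonyl oxygen and is bonded to O5, so an ester group sits inside the ring. C8 is a methylene between C2 and C1. C1-C9 is the double bond of the ring.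

Now I settle what must change. Two bonds break: C8-C2 and C4-O5. C1-C9 drops to a single bond, while C8-C1 and C9-C4 each rise to a double bond. O5-C2 rises to a double bond, and C2 leaves with its two oxygens as carbon dioxide.

That much is plain from the drawing. Next comes the forecaster's reasoning. The forecaster reasoned that stretching C4-O5 would put partial positive charge on C4. It thought the methyl group and the incipient allylic system would relieve that charge. It reasoned that the departing oxygen would readily accept negative charge. The forecaster judged that breaking C8-C2 would build little stabilized charge. It therefore expected C4-O5 to be stretched further than C8-C2 at the transition state.

For the height of the barrier, the forecaster argued that two bonds would have to weaken at once. It judged that the aryl group would stabilize the diene only modestly. The forecaster pictured both breaking bonds partway gone and the new double bonds partly formed. It concluded that the transition state should sit centrally between reactant and products.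

I turn to the calculation, and I take geometry before energy. I need a baseline. The optimised lactone has a C8-C2 distance of 1.52 Å at the reactant end of the path and a C4-O5 distance of 1.44 Å. The saddle point carries a single imaginary frequency of 488i cm-1.

I go one bond at a time. Take the carbon-carbon bond. The saddle point has a C8-C2 distance of 1.77 Å at the transition state. The forecast of 2.02 Å for C8-C2 is 0.25 Å longer than the calculated value.

The carbon-oxygen bond is my next stop. Here the computed structure has a C4-O5 distance of 2.20 Å. The forecast of 2.15 Å for C4-O5 is 0.05 Å shorter than the calculated value and counts as a hit.

What does the imaginary mode do with these two bonds? C8-C2 makes up 67% of the stretching of the two breaking bonds in the imaginary mode, and C4-O5 makes up 33% of the stretching of the two breaking bonds in the imaginary mode.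

Distances are settled, so I move to bonding. By bond order is meant the Wiberg bond order in the IAO basis, by charge the IAO charge, at B3LYP-D3(BJ)/def2-SVP. The two breaking bonds show a bond order of 0.61 for C8-C2 at the transition state and a bond order of 0.26 for C4-O5. On the other side stand a bond order of 1.30 for C8-C1, a bond order of 1.39 for C9-C4 and a bond order of 1.51 for O5-C2. The drawn ring double bond shows a bond order of 1.40 for C1-C9.

I convert the breaking bonds to progress. C8-C2 has covered 37% of the way to its product bond order, and C4-O5 has covered 72% of the way to its product bond order. On average the two breaking bonds stand at 54% of their change in bond order.

Where does the saddle point sit along the path? The blind forecast that the transition state would be central holds: the saddle point is central.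

Energy is all that remains. Energies are given in electronic energy with zero-point energy at ωB97M-V/def2-TZVP//B3LYP-D3(BJ)/def2-SVP in the gas phase, unless something else is named, and a barrier is counted from the minimum at the reactant end of the path. Across the whole step, the calculation has a -1.7 kcal/mol reaction energy in electronic energy with zero-point energy between the minima at the two ends of the path at ωB97M-V/def2-TZVP//B3LYP-D3(BJ)/def2-SVP in the gas phase.

One number is left, the climb to the saddle point. For it the calculation gives a barrier in electronic energy with zero-point energy above the minimum at the reactant end of the path at ωB97M-V/def2-TZVP//B3LYP-D3(BJ)/def2-SVP in the gas phase that comes to 39.6 kcal/mol. The blind forecast of 38.0 kcal/mol for the barrier in electronic energy with zero-point energy above the minimum at the reactant end of the path at ωB97M-V/def2-TZVP//B3LYP-D3(BJ)/def2-SVP in the gas phase lies 1.6 kcal/mol under the calculated value and counts as a hit.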